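Let us begin with what the forecaster could see: the two structures, the bonds that change, the level and the medium. It could see no energy, no length and no charge from the calculation. So we write the step across the board as it was given: `CO[B:6](OC)[CH2:2][CH:9]=[CH2:7].N#C[C:8](C#N)=[O:1]>>CO[B:6](OC)[O:1][C:8](C#N)(C#N)[CH2:7][CH:9]=[CH2:2]`.

The step drawn here, read from left to right, is an allylboration of a ketone with two like groups, in which the allyl group passes to the carbonyl carbon over a ring of six as boron passes to oxygen, giving a boron alkoxide.

Partner A is `[CH2:7]=[CH:9][CH2:2][B:6](OC)OC`, which bears C2, B6, C7 and C9, and partner B is `N#C[C:8](=[O:1])C#N`, which bears O1 and C8.

Before anything else, we read the drawing. In partner A, B6 carries two methoxy groups and is joined to C2, C2 is joined to C9, and C9 is double-bonded to C7. In partner B, C8 carries two cyano groups and a double bond to O1. C7-C8 forms, B6-O1 forms and C2-B6 breaks. Going round, we pass B6, O1, C8, C7, C9 and C2, and that closes the ring of six reacting atoms. On the product side, C9-C2 is a double bond, while C7-C9 and O1-C8 are single bonds.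

Now the reasoning from the structures alone. The forecaster reasoned that the two cyano groups would make C8 exceptionally electron-poor and the step much easier than for an ordinary ketone. It reasoned that C7 would need no close approach to C8 before the system was committed. The forecaster expected the two methoxy groups to blunt the Lewis acidity of boron and to delay the boron-oxygen bond. The forecaster argued that this bond would still be fairly short at the transition state while the carbon-carbon bond would be long. The forecaster judged that the barrier would come from balancing a very electrophilic carbonyl against a moderately deactivated boron. The forecaster pictured one forming bond as further on than the other and concluded that the transition state would be central overall.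

Now we open the calculation. The path has a single stage. Its saddle point is a chair: the six atoms of the ring lie roughly as in the chair form of cyclohexane, not as in its boat form.

We need energies next. What follows is free energy (harmonic, 1 atm) at ωB97M-V/def2-TZVP on geometries from B3LYP-D3(BJ)/def2-SVP in the gas phase wherever nothing else is named, with each barrier counted from the complex of the two partners.

How high is the climb? The calculation gives a barrier of 15.8 kcal/mol in free energy (harmonic, 1 atm) above the complex of the two partners at ωB97M-V/def2-TZVP//B3LYP-D3(BJ)/def2-SVP in the gas phase. The blind forecast of 12.0 kcal/mol for the barrier in free energy (harmonic, 1 atm) above the complex of the two partners at ωB97M-V/def2-TZVP//B3LYP-D3(BJ)/def2-SVP in the gas phase was 3.8 kcal/mol too low. Taking the step as a whole, we write down a -38.9 kcal/mol reaction energy in free energy (harmonic, 1 atm) between the minima at the two ends of the path at ωB97M-V/def2-TZVP//B3LYP-D3(BJ)/def2-SVP in the gas phase.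

Now we go to the geometry, starting with the new carbon-carbon bond. The product end has a C7-C8 distance of 1.56 Å at the product end of the path, and the saddle point has a C7-C8 distance of 2.43 Å at the transition state. The forecast of 2.30 Å for C7-C8 was 0.13 Å too short, which counts as a hit.

The new bond to boron gets the same treatment. The optimised product has a B6-O1 distance of 1.39 Å at the product end of the path, and the saddle point has a B6-O1 distance of 1.74 Å at the transition state. The forecast of 1.70 Å for B6-O1 was 0.04 Å too short, which counts as a hit.

The bond that breaks still needs its entry on the board: the computed path has a C2-B6 distance of 1.60 Å at the reactant end of the path and a C2-B6 distance of 1.71 Å at the transition state.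

Lengths alone leave the electrons out, so we bring in a second language. The bond orders are of Wiberg's kind, in the IAO basis and the charges are IAO charges, at B3LYP-D3(BJ)/def2-SVP.

Does charge pass between the partners on the way up? Partner A has given up 0.14 e of charge at the transition state, and partner B has taken up 0.14 e of charge at the transition state.

Which pair of orbitals faces the other across the gap? We note the HOMO of partner A at -6.6 eV at B3LYP-D3(BJ)/def2-SVP and the LUMO of partner B at -4.4 eV at B3LYP-D3(BJ)/def2-SVP. The gap from the HOMO of partner B to the LUMO of partner A at B3LYP-D3(BJ)/def2-SVP, 10.5 eV, is larger than the gap from the HOMO of partner A to the LUMO of partner B at B3LYP-D3(BJ)/def2-SVP, 2.2 eV.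

What does it cost to bring each partner into shape? The electronic distortion energy of partner A at B3LYP-D3(BJ)/def2-SVP in the gas phase, 22.8 kcal/mol, is larger than that of partner B, 6.0 kcal/mol. Across from those two entries we write an electronic interaction energy of -31.2 kcal/mol between the two distorted partners at the transition state at B3LYP-D3(BJ)/def2-SVP in the gas phase.

Last on the board come the bonds themselves. At the saddle point we have a C7-C8 bond order of 0.22 at the transition state, a B6-O1 bond order of 0.49 and a C2-B6 bond order of 0.70. The bonds of the allyl frame and the carbonyl stand beside them, with a C9-C2 bond order of 1.19, a C7-C9 bond order of 1.60 and an O1-C8 bond order of 1.47.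

Measured against the ends of the path, C7-C8 has covered 21% of the way to its product bond order; B6-O1 has covered 46% of the way to its product bond order; C2-B6 has covered 24% of the way to its product bond order. On average the three forming and breaking bonds stand at 30% of their change in bond order.

And the look of the saddle point as a whole? The blind forecast that the transition state would be central does not hold: the transition state is early.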